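How high is the barrier for `C[C@H:2]1[CH:9]=[C:5](c2c(F)c(F)c(F)c(F)c2F)[O:8]1>>C/[CH:2]=[CH:9]/[C:5](c1c(F)c(F)c(F)c(F)c1F)=[O:8]`, and what exactly does that number count?

Let us begin with the bonds. O8-C2 breaks, and that opens the ring. O8-C5 rises to a double bond, C9-C2 rises to a double bond, and C5-C9 drops to a single bond. The ring as drawn has four atoms, three carbons and one oxygen. The methyl group stands on C2, and the pentafluorophenyl ring stands on C5; neither group has a bond that changes.

As drawn, from left to right, this step is a four-electron ring opening of a 2H-oxete.

Now your question can be split into parts. How much energy separates the reactant from the saddle point? Does the answer move with the kind of energy we count? Does it move with the level of theory, or with the medium?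

Throughout, energies are given in electronic energy at ωB97M-V/def2-TZVP//B3LYP-D3(BJ)/def2-SVP in the gas phase, unless something else is named, and a barrier is counted from the reactant at its lowest located minimum. On that footing the calculation finds a 26.1 kcal/mol barrier in electronic energy above the reactant at its lowest located minimum at ωB97M-V/def2-TZVP//B3LYP-D3(BJ)/def2-SVP in the gas phase.

That is the bare electronic figure, and the other kinds of energy start from it. Zero-point energy comes first, and with it the step has a 24.2 kcal/mol barrier in electronic energy with zero-point energy above the reactant at its lowest located minimum at ωB97M-V/def2-TZVP//B3LYP-D3(BJ)/def2-SVP in the gas phase.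

The enthalpy of activation is the difference in enthalpy between the saddle point and the reactant. For this step the computed figure is a 24.4 kcal/mol barrier in enthalpy above the reactant at its lowest located minimum at ωB97M-V/def2-TZVP//B3LYP-D3(BJ)/def2-SVP in the gas phase.

Free energy comes next, and here the step has a 23.1 kcal/mol barrier in free energy (harmonic, 1 atm) above the reactant at its lowest located minimum at ωB97M-V/def2-TZVP//B3LYP-D3(BJ)/def2-SVP in the gas phase. A different handling of the low modes gives a 23.7 kcal/mol barrier in free energy (low modes after Grimme, 1 atm) above the reactant at its lowest located minimum at ωB97M-V/def2-TZVP//B3LYP-D3(BJ)/def2-SVP in the gas phase.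

The standard state is the last choice of this kind. The two free energies then read as a 23.1 kcal/mol barrier in free energy (harmonic, 1 M) above the reactant at its lowest located minimum at ωB97M-V/def2-TZVP//B3LYP-D3(BJ)/def2-SVP in the gas phase and a 23.7 kcal/mol barrier in free energy (low modes after Grimme, 1 M) above the reactant at its lowest located minimum at ωB97M-V/def2-TZVP//B3LYP-D3(BJ)/def2-SVP in the gas phase.

Now return to electronic energy, keep the structures, and change only the method applied to them. Here, on the geometries optimised at B3LYP-D3(BJ)/def2-SVP, the saddle point's and those of the minima on both sides, the barrier in electronic energy above the reactant at its lowest located minimum in the gas phase comes to 23.5 kcal/mol at B3LYP-D3(BJ)/def2-SVP, 23.3 kcal/mol at B3LYP/6-31G(d), 22.9 kcal/mol at B3LYP-D3(BJ)/6-31G(d), 26.6 kcal/mol at ωB97X-D/def2-TZVP and 26.1 kcal/mol at ωB97M-V/def2-TZVP.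

Each of these can also be set against the level of the geometries. For the first comparison, going from B3LYP-D3(BJ)/def2-SVP to B3LYP/6-31G(d)//B3LYP-D3(BJ)/def2-SVP, in electronic energy in the gas phase, moves the barrier, counted from the reactant at its lowest located minimum, by 0.2 kcal/mol, which counts as about the same. For the second, going from B3LYP-D3(BJ)/def2-SVP to B3LYP-D3(BJ)/6-31G(d)//B3LYP-D3(BJ)/def2-SVP, in electronic energy in the gas phase, moves the barrier, counted from the reactant at its lowest located minimum, by 0.6 kcal/mol, which counts as about the same. For the third, going from B3LYP-D3(BJ)/def2-SVP to ωB97X-D/def2-TZVP//B3LYP-D3(BJ)/def2-SVP, in electronic energy in the gas phase, raises the barrier, counted from the reactant at its lowest located minimum, by 3.1 kcal/mol.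

The medium is the last thing to vary, with two solvents and two continuum models for each. Taking the first solvent, going from the gas phase to a conductor-like polarizable continuum model of toluene at B3LYP-D3(BJ)/def2-SVP, in electronic energy, moves the barrier, counted from the reactant at its lowest located minimum, by 0.9 kcal/mol, which counts as about the same. With its second model, going from the gas phase to the SMD (solvation model based on density) continuum model of toluene at B3LYP-D3(BJ)/def2-SVP, in electronic energy, moves the barrier, counted from the reactant at its lowest located minimum, by 0.7 kcal/mol, which counts as about the same. Turning to the other solvent, going from the gas phase to a conductor-like polarizable continuum model of acetonitrile at B3LYP-D3(BJ)/def2-SVP, in electronic energy, lowers the barrier, counted from the reactant at its lowest located minimum, by 1.7 kcal/mol. With its second model, going from the gas phase to the SMD (solvation model based on density) continuum model of acetonitrile at B3LYP-D3(BJ)/def2-SVP, in electronic energy, lowers the barrier, counted from the reactant at its lowest located minimum, by 1.4 kcal/mol.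

And where does the step lead? It has a reaction energy in electronic energy between the minima at the two ends of the path at B3LYP-D3(BJ)/def2-SVP in the gas phase that comes to -24.8 kcal/mol. It also has a reaction energy in electronic energy between the minima at the two ends of the path at ωB97M-V/def2-TZVP//B3LYP-D3(BJ)/def2-SVP in the gas phase that comes to -21.8 kcal/mol.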